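Bonds to make and break in `N[C:3](C[NH:7][C:1](=O)O)=[O:5]>>N[C@@:3]1([O:5][C:1](=O)O)C[NH:7]1`: N7-C3 forms, C1-O5 forms, N7-C1 breaks. In this step a carbon-nitrogen bond forms, a carbon-oxygen bond forms, a carbon-nitrogen bond breaks and a carbon-oxygen double bond becomes a single bond; the steps of its class, steps that start from one molecule, taken from two public data sets and computed anew, all share this pattern of bonds between the same elements. Of a structure only the changing bonds, and which of them have an atom in common, decide on membership; 9 non-hydrogen atoms is the largest member's size.

Starting molecule: an open chain with a primary amide at one end, a carbamic acid at the other, and a single methylene carbon between them. C3 is the amide carbon; it carries the amino group and the methylene carbon and is double-bonded to O5. N7 is the carbamic acid nitrogen, bearing one hydrogen, the methylene carbon and C1. C1 is the carboxyl carbon, with its own carbonyl oxygen and a hydroxyl group. C3-O5 drops to a single bond. At the saddle point the reacting atoms make up a ring of four atoms.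

New in the product: an aziridine ring of three atoms, closed by C3, the methylene carbon and N7. C3 is now a stereocentre as drawn, bearing the amino group, O5 and its two ring bonds. N7 now bears its hydrogen and two ring bonds. C1 bears O5 in place of N7, and the group on the ring is now a monoester of carbonic acid.

B3LYP-D3(BJ)/def2-SVP, gas phase, for energies, geometries and harmonic frequencies alike; in this class one molecule passes through the saddle point, and both barriers count from the minimum at the reactant end of the path. Zero-point energy is what a molecule's vibrations keep at absolute zero; a barrier takes in its change from starting point to saddle point. This step's barrier goes from 81.8 kcal/mol in electronic energy to 79.6 kcal/mol with zero-point energy: by -2.2 kcal/mol. 104 steps counted for the class: a median correction of -1.8 kcal/mol, four in five between -3.2 kcal/mol and -0.8 kcal/mol; this step's correction lies inside that range. An estimate for a further step of the class: its electronic barrier with 1.8 kcal/mol taken off, give or take 1.4 kcal/mol; at least four counted steps in five bear that out. Applied here the rule yields 80.0 kcal/mol, the calculation 79.6 kcal/mol; that leaves 0.4 kcal/mol, which is inside the margin.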